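In `CC(=O)[C@@H]1C[N:6]([Si:3](C)(C)C)[C:7]1=[O:4]>>CC(=O)[C@@H]1C[N:6]=[C:7]1[O:4][Si:3](C)(C)C`, Si3-O4 forms and Si3-N6 breaks. The step drawn here, read from left to right, is a 1,3-shift of a silyl group from nitrogen to oxygen. The reactant `CC(=O)[C@@H]1C[N:6]([Si:3](C)(C)C)[C:7]1=[O:4]` is a four-membered lactam, and its ring holds N6, C7, a methylene carbon and a methine carbon. N6 is the ring nitrogen: it is bonded to C7, to the methylene carbon and to Si3. Si3 is the silicon of a trimethylsilyl group, so it bears three methyl groups beside N6. C7 is the lactam carbonyl carbon, joined to N6, to the methine carbon and, by a double bond, to O4. O4 has C7 as its one neighbour in the reactant. The reacting atoms run in the sequence O4, C7, N6, Si3, which places Si3 three bonds from O4 along that chain. The methine carbon stands between C7 and the methylene carbon, is a stereocentre, and bears an acetyl group. The carbonyl oxygen of that acetyl group carries no label and is no part of the bonds that change. In the same step, N6-C7 rises to a double bond and C7-O4 drops to a single bond. The product `CC(=O)[C@@H]1C[N:6]=[C:7]1[O:4][Si:3](C)(C)C` has a carbon-nitrogen double bond, N6-C7, inside the four-membered ring, and O4 now links C7 to Si3, while N6 bears no silicon. Both species are drawn neutral, with no formal charge on any atom. Counted from the reactant at its lowest located minimum: electronic energies, gas phase, geometries from B3LYP-D3(BJ)/def2-SVP throughout. 38.6 kcal/mol at M06-2X/def2-TZVP, 37.0 kcal/mol at ωB97M-V/def2-TZVP: this step's barrier moves by -1.6 kcal/mol between the two. Among the 92 steps of its class computed alike the median move is -1.3 kcal/mol; between -1.7 kcal/mol and -0.8 kcal/mol lie eight of ten: this step lies inside that span. For a next step of this class computed alike: add the class's median to the barrier at M06-2X/def2-TZVP and allow for 0.5 kcal/mol: in eight of ten or more of these steps the sum lay that near the barrier at ωB97M-V/def2-TZVP. On this step itself 38.6 kcal/mol with the median added gives 37.3 kcal/mol, 0.3 kcal/mol from the 37.0 kcal/mol at ωB97M-V/def2-TZVP: within that allowance; taken as it is, the barrier at M06-2X/def2-TZVP misses that at ωB97M-V/def2-TZVP by 1.6 kcal/mol; this step is one of the 92 steps counted.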